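`O=[N+]([O-])c1ccc([C:4]#[N+:6][O-:7])cc1.C[C:1]#[CH:5]`

Student: What does swapping the methyl group on the triple bond for a trifluoromethyl group do to this cycloaddition?

Tutor: Let us begin with what stays the same. Both reactions use the partner `O=[N+]([O-])c1ccc([C:4]#[N+:6][O-:7])cc1`, with its aryl ring and nitro group, and in both its chain of C4, N6 and O7 meets a triple bond between C1 and C5. C5 carries a hydrogen in both reactions. Here is the methyl reaction, `O=[N+]([O-])c1ccc([C:4]#[N+:6][O-:7])cc1.C[C:1]#[CH:5]>>C[c:1]1[o:7][n:6][c:4](-c2ccc([N+](=O)[O-])cc2)[cH:5]1`, and here is the trifluoromethyl reaction, `O=[N+]([O-])c1ccc([C:4]#[N+:6][O-:7])cc1.FC(F)(F)[C:1]#[CH:5]>>O=[N+]([O-])c1ccc(-[c:4]2[n:6][o:7][c:1](C(F)(F)F)[cH:5]2)cc1`. Read across the arrows and you find the same two new bonds, C4-C5 and O7-C1. The product ring holds five atoms: C1, C5, C4, N6 and O7. At the transition state, too, the reacting atoms form a ring of five atoms in both members.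

One thing differs: the group on C1. Look at where it stands. C1 is an atom of the new bond O7-C1, and its neighbour C5 is an atom of the new bond C4-C5. The change therefore sits directly on a reacting atom, and that leaves three things to ask. How high is each barrier? What do the reacting atoms look like at each transition state? How evenly do the two new bonds form? Take these one at a time, and keep the two members side by side as we go.

Begin with the energies. Unless something else is named, an energy here is an electronic energy at ωB97M-V/def2-TZVP on geometries from B3LYP-D3(BJ)/def2-SVP in the gas phase and a barrier is counted from the separated molecules. The calculation gives a barrier of 14.3 kcal/mol in electronic energy above the separated molecules at ωB97M-V/def2-TZVP//B3LYP-D3(BJ)/def2-SVP in the gas phase for the methyl member. Beside it stands a barrier of 13.3 kcal/mol in electronic energy above the separated molecules at ωB97M-V/def2-TZVP//B3LYP-D3(BJ)/def2-SVP in the gas phase for the trifluoromethyl member. Set side by side, the barrier in electronic energy above the separated molecules at ωB97M-V/def2-TZVP//B3LYP-D3(BJ)/def2-SVP in the gas phase of the methyl member lies 1.1 kcal/mol above that of the trifluoromethyl member.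

Now to the transition states themselves. Charges are IAO charges and bond orders are Wiberg bond orders in the IAO basis, at B3LYP-D3(BJ)/def2-SVP. The transition state is early in both members, and the two members are about the same in the mean share of their change in bond order that the two forming bonds have made and the charge on C4, all at the transition state. The place to look next is the new bond at the changed atom, O7-C1. Its carbon end is C1, the atom holding the group, and there the charge on C1 at the transition state of the trifluoromethyl member, -0.06 e, is more negative than that at the transition state of the methyl member, 0.03 e. At the oxygen end, the charge on O7 at the transition state of the trifluoromethyl member, -0.27 e, is more positive than that at the transition state of the methyl member, -0.30 e.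

Then comes the other new bond, C4-C5. Its end at C4 has been covered already. C5 is the carbon next to the group, and there the charge on C5 at the transition state of the methyl member, -0.26 e, is more negative than that at the transition state of the trifluoromethyl member, -0.19 e.

How evenly do the two bonds change? The synchronicity at the transition state of the methyl member, 0.80, is smaller than that at the transition state of the trifluoromethyl member, 0.87.

And where does the step end, once the ring has closed? In the calculation, the reaction energy in electronic energy between the separate, relaxed molecules of the two sides at ωB97M-V/def2-TZVP//B3LYP-D3(BJ)/def2-SVP in the gas phase for the trifluoromethyl member, -87.2 kcal/mol, and that for the methyl member, -87.1 kcal/mol, are about the same.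

Look at the two barriers once again, and the barrier in electronic energy above the separated molecules at B3LYP-D3(BJ)/def2-SVP in the gas phase for the trifluoromethyl member, 9.6 kcal/mol, and that for the methyl member, 10.0 kcal/mol, are about the same.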